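Both paths start from the same two molecules, the ylide `C/[N+:8]([CH2-:2])=[CH:9]\C` and the alkyne `COC(=O)C[C:6]#[C:4]C`. The drawing of the ylide puts a formal negative charge on C2, a methylene end, a formal positive charge on N8, and a double bond between N8 and C9, which bears a methyl group. In the alkyne, C4 bears a methyl group, and C6 bears the methylene link to the ester group. On either path each end of the ylide bonds to one end of the triple bond. Two new carbon-carbon bonds form, C9-N8 drops to a single bond, and the formal charges are gone. A ring of five atoms closes around N8, and what was the triple bond stays in that ring as a double bond.

Where do the paths part? They part in the pairing of the ends. Path 1 is drawn as `C/[N+:8]([CH2-:2])=[CH:9]\C.COC(=O)C[C:6]#[C:4]C>>COC(=O)C[C:6]1=[C:4](C)[C@@H:9](C)[N:8](C)[CH2:2]1`: C9-C4 forms and C2-C6 forms, and the product is `COC(=O)CC1=C(C)[C@@H](C)N(C)C1`. Path 2 is drawn as `C/[N+:8]([CH2-:2])=[CH:9]\C.COC(=O)C[C:6]#[C:4]C>>COC(=O)C[C:6]1=[C:4](C)[CH2:2][N:8](C)[C@H:9]1C`: C9-C6 forms and C2-C4 forms, and the product is `COC(=O)C[C:6]1=[C:4](C)[CH2:2][N:8](C)[C@H:9]1C`. Each product carries one stereocentre, at C9. In the product of path 1 the two ring carbons with methyl groups are neighbours, whereas in that of path 2 the carbon with the ester arm is the neighbour of C9.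

That leaves several questions open. How far have the new bonds come at each transition state? What barrier does each path have? What tells the two transition states apart?

Each path has a transition state in which the reacting atoms form a ring of five atoms. How far along are the new bonds there? The bond orders are of Wiberg's kind, in the IAO basis and the charges are IAO charges, at B3LYP-D3(BJ)/def2-SVP. Take path 1. C9-C4 has made 17% of its change in bond order at the transition state of path 1, and C2-C6 has made 19% of its change in bond order. Now path 2. C9-C6 has made 18% of its change in bond order at the transition state of path 2, and C2-C4 has made 19% of its change in bond order.

What barrier does each path have? Unless the sentence names something else, read every energy as electronic energy at ωB97M-V/def2-TZVP on geometries from B3LYP-D3(BJ)/def2-SVP in the gas phase and every barrier as measured from the separated molecules. On that footing, the barrier in electronic energy above the separated molecules at ωB97M-V/def2-TZVP//B3LYP-D3(BJ)/def2-SVP in the gas phase on path 1, -1.7 kcal/mol, and that on path 2, -2.3 kcal/mol, are about the same. Set side by side, the barrier in electronic energy above the separated molecules at ωB97M-V/def2-TZVP//B3LYP-D3(BJ)/def2-SVP in the gas phase of path 2 and that of path 1 lie 0.6 kcal/mol apart, which counts as about the same. Path 2 and path 1 lie too close to name a winner.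

And the two products, once formed? The reaction energy in electronic energy between the separate, relaxed molecules of the two sides at ωB97M-V/def2-TZVP//B3LYP-D3(BJ)/def2-SVP in the gas phase on path 1, -92.0 kcal/mol, and that on path 2, -91.7 kcal/mol, are about the same.

Where on the way from the starting molecules do the transition states stand? The transition state is early in both paths.

Does either path have one new bond out in front of the other? At the transition state of path 1, C2-C6 and C9-C4 are about equally far along, and C2-C4 and C9-C6 are about equally far along at the transition state of path 2.

The alkyne carbons change partners from one path to the other: C4 meets C9 on path 1 and C2 on path 2, and C6 meets C2 on path 1 and C9 on path 2. What charges do they carry? The calculation places -0.08 e on C4 at the transition state of path 1 and -0.09 e on C6. The optimised saddle point of the other pairing has -0.06 e on C4 at the transition state of path 2 and -0.11 e on C6.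

What of the two ends of the ylide? The two paths are about the same in the charge on C9 and the charge on C2, all at the transition state.

One question remains: how do the barriers come out with the method behind the geometries? The barrier in electronic energy above the separated molecules at B3LYP-D3(BJ)/def2-SVP in the gas phase on path 1, -4.6 kcal/mol, and that on path 2, -5.5 kcal/mol, are about the same.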